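What does the exchange of one terminal atom, two bonds removed from the reacting centre, do to a three-membered transition state? The case consists of two rearrangements. In the vinyl member, `C=C[N:2](N)[O:1][CH2:8]O>>C=C[N+:2](N)([O-:1])[CH2:8]O`, the hydroxymethyl carbon C8 is bonded to O1 in the reactant and to N2 in the product. C8-O1 breaks, C8-N2 forms, and the three atoms make up the ring of the transition state. The drawn product carries a formal positive charge on N2 and a formal negative charge on O1. The iminomethyl (cis) member, `[H]/N=C\[N:2](N)[O:1][CH2:8]O>>[H]/N=C\[N+:2](N)([O-:1])[CH2:8]O`, undergoes the same formal change. The one difference is the group on N2: the terminal methylene of the vinyl group is replaced by an imine nitrogen bearing one hydrogen. The varied group therefore sits directly on an atom that receives a new bond, while the atom that is exchanged lies further out.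

Three questions are open. How high is the barrier in each member? How far has each of the two changing bonds come at the saddle point? What charge does N2 carry there?

On conventions, the level is B3LYP-D3/TZVP in the gas phase and the energies are given in electronic energy, unless something else is named; a barrier is counted from the reactant as the data set optimised it on its own. The energies are the RGD1 data set's own, at B3LYP-D3/TZVP; the set assigned each saddle point to its reaction with a trained classifier and reports no path followed from any of them at a DFT level; bond orders and charges are ours, at B3LYP-D3(BJ)/def2-SVP on the data set's geometries. For the two members the calculation gives a clear statement on the barrier: the barrier in electronic energy at B3LYP-D3/TZVP in the gas phase (above the reactant as the data set optimised it on its own) for the vinyl member, 65.9 kcal/mol, and that for the iminomethyl (cis) member, 66.2 kcal/mol, are about the same.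

The transition states are described next, and here the bond orders are of Wiberg's kind, in the IAO basis and the charges are IAO charges, at B3LYP-D3(BJ)/def2-SVP on the data set's geometries. The varied group stands on N2. The bond to ask about at once is C8-N2, for which the calculation gives that the share of its change in bond order that C8-N2 has made at the transition state of the vinyl member, 36%, is larger than that at the transition state of the iminomethyl (cis) member, 30%. The atom bearing the varied group comes next: the charge on N2 at the transition state of the iminomethyl (cis) member, 0.06 e, is more negative than that at the transition state of the vinyl member, 0.10 e. The remaining descriptors concern the breaking bond and its two atoms, where the two members are about the same in the share of its change in bond order that C8-O1 has made, the charge on C8 and the charge on O1, all at the transition state. Within each member the two bonds can be set side by side: at the transition state of the vinyl member, C8-N2 is less advanced than C8-O1, and at the transition state of the iminomethyl (cis) member, C8-N2 is less advanced than C8-O1. On the position of the saddle point between the two sides, the transition state is central in both members.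

The product side is the other quantity available for both members, and the calculation gives that the reaction energy in electronic energy at B3LYP-D3/TZVP in the gas phase (between the molecules of the two sides, each as the data set optimised it on its own) for the iminomethyl (cis) member, 15.2 kcal/mol, is higher than that for the vinyl member, 14.0 kcal/mol. Returning to the opening question, the calculation gives that the barrier in electronic energy at B3LYP-D3/TZVP in the gas phase (above the reactant as the data set optimised it on its own) of the iminomethyl (cis) member and that of the vinyl member lie 0.3 kcal/mol apart, which counts as about the same.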